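The question is how high the barrier of the step `C[C:1](Cl)=[CH2:3].Fc1cc(F)cc([C:6](=[O:2])[O:5][OH:9])c1>>C[C@:1]1(Cl)[CH2:3][O:9]1.Fc1cc(F)cc([C:6]([OH:2])=[O:5])c1` lies and what its transition state looks like. The forecaster could see the two reacting structures, the bonds that change, the level and the medium; it could see no number of the calculation. As drawn, from left to right, this step is an epoxidation of an alkene by a peracid (the Prilezhaev reaction). Partner A is `[CH2:3]=[C:1](C)Cl`, which bears C1 and C3, and partner B is `[O:2]=[C:6]([O:5][OH:9])c1cc(F)cc(F)c1`, which bears O2, O5, C6, H9 and O9.

In partner A, C1 carries a methyl group and a chlorine and is double-bonded to C3, a methylene end. In partner B, a ring with two fluorines carries C6. C6 is double-bonded to O2 and single-bonded to O5, and O5 is joined to O9, which carries H9. As drawn, C3-O9 and C1-O9 form, O9-O5 and O9-H9 break, and H9-O2 forms. C3-C1 drops to a single bond, O5-C6 rises to a double bond, and C6-O2 drops to a single bond. The products are `C[C@]1(Cl)CO1`, a three-membered ring, and the acid `O=C(O)c1cc(F)cc(F)c1`.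

The forecaster reasoned that the chlorine on C1 would make the double bond a poorer nucleophile and would raise the barrier. It reasoned that the two fluorines would make O9 a better electrophile and would lower the barrier a little. The forecaster concluded that the barrier would lie somewhat above that of a simple alkene with an ordinary peracid. The forecaster expected C1 to stabilize developing positive charge better. It expected the bond from O9 to C3 to be the shorter of the two new carbon-oxygen bonds. The forecaster expected O9-O5 to be stretched and only partly broken at the transition state. The forecaster judged that the forming bonds would still be long and the breaking bond only moderately stretched. It concluded that the transition state would stand in the middle of the path.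

The geometry of the saddle point comes first. The calculation locates this point with a single imaginary frequency of 447i cm-1. The optimised structure has a C3-O9 distance of 1.94 Å at the transition state. The forecast of 2.02 Å for C3-O9 was 0.08 Å too long, which counts as a hit. The second carbon-oxygen contact stands beside it: C1-O9 at the transition state, 2.25 Å, is longer than C3-O9, 1.94 Å. The oxygen-oxygen bond starts from an O9-O5 distance of 1.42 Å at the reactant end of the path and comes to an O9-O5 distance of 1.85 Å at the transition state. The forecast of 1.87 Å for O9-O5 was 0.02 Å too long, which counts as a hit. The hydrogen starts from an O9-H9 distance of 0.99 Å at the reactant end of the path, and the saddle point shows an O9-H9 distance of 1.01 Å at the transition state beside an H9-O2 distance of 1.64 Å.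

Bond orders give the next measure of the geometry. The charges are IAO charges and the bond orders are of Wiberg's kind, in the IAO basis, at B3LYP-D3(BJ)/def2-SVP. The saddle point carries a C3-O9 bond order of 0.40 at the transition state, a C1-O9 bond order of 0.21 and an O9-O5 bond order of 0.50. C3-O9 has covered 43% of the way to its product bond order, and C1-O9 has covered 22% of the way to its product bond order. At the transition state, C3-O9 is further along than C1-O9. For the oxygen-oxygen bond, O9-O5 has covered 49% of the way to its product bond order at the transition state. The hydrogen moves in its own way: H9-O2 has covered 10% of the way to its product bond order, and O9-H9 has covered 9% of the way to its product bond order. Along the path H9-O2 and O9-H9 change together. Turning to the motion across the saddle point, C3-O9 makes up 45% of the stretching of the several forming and breaking bonds in the imaginary mode, and O9-O5 makes up 32% of the stretching of the several forming and breaking bonds in the imaginary mode. Along the path the bonds change in one stage. Over the whole set of changes, the several forming and breaking bonds have made 27% of their change in bond order on average at the transition state. The blind forecast that the transition state would be central does not hold: this is an early transition state.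

The orbitals of the two partners come next. The calculation has the HOMO of partner A at -6.9 eV at B3LYP-D3(BJ)/def2-SVP and the LUMO of partner B at -2.3 eV at B3LYP-D3(BJ)/def2-SVP. The gap from the HOMO of partner A to the LUMO of partner B at B3LYP-D3(BJ)/def2-SVP, 4.6 eV, is smaller than the gap from the HOMO of partner B to the LUMO of partner A at B3LYP-D3(BJ)/def2-SVP, 7.6 eV.

The energies start here. The level is ωB97X-D/def2-TZVP//B3LYP-D3(BJ)/def2-SVP in the gas phase, the energies are given in electronic energy and a barrier is counted from the separated molecules, unless something else is named. Bending each partner into its shape at the saddle point has a cost, and the contact between them pays some of it back. The 2.1 kcal/mol of electronic energy to distort partner A, the 28.0 kcal/mol of electronic energy to distort partner B and the electronic interaction energy of -18.0 kcal/mol between them add up to the barrier of 12.1 kcal/mol in electronic energy above the separated molecules at B3LYP-D3(BJ)/def2-SVP in the gas phase. Two continuum media are worth a look. At B3LYP-D3(BJ)/def2-SVP, in electronic energy, a conductor-like polarizable continuum model of acetonitrile in place of the gas phase lowers the barrier, counted from the separated molecules, by 2.3 kcal/mol. At B3LYP-D3(BJ)/def2-SVP, in electronic energy, a conductor-like polarizable continuum model of toluene in place of the gas phase lowers the barrier, counted from the separated molecules, by 1.1 kcal/mol. The step as a whole has a -52.2 kcal/mol reaction energy in electronic energy between the separate, relaxed molecules of the two sides at ωB97X-D/def2-TZVP//B3LYP-D3(BJ)/def2-SVP in the gas phase.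

The height of the barrier remains. One set of structures, the saddle point and the minima on both sides as optimised at B3LYP-D3(BJ)/def2-SVP, gives a barrier in electronic energy above the separated molecules in the gas phase of 12.1 kcal/mol at B3LYP-D3(BJ)/def2-SVP, 15.2 kcal/mol at B3LYP/6-31G(d), 11.4 kcal/mol at B3LYP-D3(BJ)/6-31G(d), 27.5 kcal/mol at M06-2X/def2-TZVP and 23.8 kcal/mol at ωB97X-D/def2-TZVP. The blind forecast of 16.0 kcal/mol for the barrier in electronic energy above the separated molecules at ωB97X-D/def2-TZVP//B3LYP-D3(BJ)/def2-SVP in the gas phase was 7.8 kcal/mol too low.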